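`O=[C:6]1[CH2:4][C@H:3](C(F)(F)F)[CH2:8]1`

The bonds to look at, C4-C3 and C8-C6, carry their labels in the reaction as drawn: `O=[C:6]1[CH2:4][C@H:3](C(F)(F)F)[CH2:8]1>>O=[C:6]=[CH2:4].FC(F)(F)[CH:3]=[CH2:8]`. The step drawn here, read from left to right, is a [2+2] cycloreversion of a cyclobutanone to a ketene and an alkene. The starting material is a ketone in a four-membered carbon ring. Its carbonyl carbon is C6, bonded to the two methylene carbons C4 and C8. Both methylene carbons are also bonded to C3, which carries one hydrogen and the trifluoromethyl group. C4-C3 breaks and C8-C6 breaks, so the ring comes apart into two pieces of two ring carbons each. On the product side, the ketene `[CH2:4]=[C:6]=O` has C4-C6 risen to a double bond, leaving C6 doubly bonded to both oxygen and C4. The other product is the alkene `[CH2:8]=[CH:3]C(F)(F)F`, where C3-C8 rises to a double bond. Each of these two atom pairs is already bonded in the ring. Both levels are run on one set of geometries, from B3LYP-D3(BJ)/def2-SVP; reaction energies are differences between the separate, relaxed molecules of the two sides; the energies are electronic, in the gas phase. From M06-2X/def2-TZVP to ωB97M-V/def2-TZVP this step's reaction energy goes from 27.5 kcal/mol to 29.5 kcal/mol, a shift of +2.0 kcal/mol. In this class, with 53 steps counted, the shift has a median of +2.3 kcal/mol, eight of ten from +2.0 kcal/mol to +2.7 kcal/mol; this step is among those counted and lies at the lower end of that span. For a further step in this class, the reaction energy at ωB97M-V/def2-TZVP is estimated as the one at M06-2X/def2-TZVP plus 2.3 kcal/mol, allowing 0.4 kcal/mol (how far the span above reaches from its median); the margin tells how well the one level can stand in for the other in this class, not how accurate either is. Worked on this step, 27.5 kcal/mol plus 2.3 kcal/mol makes 29.8 kcal/mol; the calculation at ωB97M-V/def2-TZVP has 29.5 kcal/mol; the difference, 0.3 kcal/mol, is inside the margin.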